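Beside the reacting carbons in `C[C@@H]1[C@@H](CO)[C@H:2]2[CH:9]=[CH:7][C@@H:5]1[N:1]=[N:8]2>>C[C@@H]1[C@@H](CO)[CH:2]=[CH:9][CH:7]=[CH:5]1.[N:1]#[N:8]` stand two substituted ring carbons: the one bonded to C5 bears a methyl group, and the one bonded to C2 bears a hydroxymethyl group. The step drawn here, read from left to right, is a retro-Diels-Alder loss of dinitrogen from the bicyclic adduct of an azine and an alkene. In the reactant, C2 and C5 are the bridgeheads, and each carries one hydrogen. Three bridges of two atoms link them: N1 and N8, joined by a double bond; C9 and C7, joined by a double bond; and the two substituted carbons, joined by a single bond. The product side holds two separate molecules. One is dinitrogen, made up of N1 and N8. The other is a cyclohexadiene, a six-membered carbon ring that contains C2, C9, C7 and C5 as its diene and the two substituted carbons as its remaining members. The bonds C5-N1 and N8-C2 break, one at each end of the nitrogen bridge. No pair of atoms unbonded in the reactant is bonded in the products. C5-C7 rises to a double bond, and C2-C9 rises to a double bond. C9-C7 drops to a single bond. N1-N8 rises to a triple bond. All energies are electronic energies in the gas phase; both levels are run on one set of geometries, from B3LYP-D3(BJ)/def2-SVP; reaction energies are differences between the separate, relaxed molecules of the two sides. This step's reaction energy reads -33.4 kcal/mol at B3LYP-D3(BJ)/def2-SVP and -40.3 kcal/mol at B3LYP-D3(BJ)/def2-TZVP; the shift is -6.9 kcal/mol. For this class (538 counted steps), the same change of level shifts the reaction energy by -5.9 kcal/mol in the median, by -6.4 kcal/mol to -5.3 kcal/mol in eight of ten; among those counted, this step lies under that span. As to a further step of the class, take 5.9 kcal/mol off the value at B3LYP-D3(BJ)/def2-SVP, and the result estimates its reaction energy at B3LYP-D3(BJ)/def2-TZVP, with a margin of 0.6 kcal/mol, that span's farthest reach from its median; what the margin covers is the shift's spread among the counted steps, not the error of either level. On this step: -33.4 kcal/mol less 5.9 kcal/mol gives -39.3 kcal/mol, against -40.3 kcal/mol at B3LYP-D3(BJ)/def2-TZVP, a gap of 1.0 kcal/mol, outside the margin.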